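In `CC(=O)[C:3]#[N+:7][O-:5]` an acetyl group sits directly on C3. C3 is triple-bonded to N7, N7 is bonded to O5, and the drawing puts a formal positive charge on N7 and a formal negative charge on O5: this is a nitrile oxide. In `CC(=O)N[CH:1]=[CH2:4]` the nitrogen of an acetamide unit sits on C1, one end of the double bond C1-C4. C4 is the methylene end, with hydrogens alone on it.

What do these two partners become? The product is `CC(=O)N[C@@H:1]1[C:3](C(C)=O)=[N:7][O:5][CH2:4]1`. Its ring has five atoms, in the sequence C1, C3, N7, O5, C4, and C4 is joined to C1 again to close it.

Which end meets which end? C3 bonds to C1, the carbon with the amide nitrogen on it, and O5 bonds to C4, the methylene end. So the acetyl group on C3 and the amide nitrogen on C1 stand on neighbouring ring atoms, and C4 is the ring methylene between O5 and C1.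

What happens to the bonds already there? C3-N7 drops to a double bond, and C1-C4 drops to a single bond. The formal charges on N7 and O5 are gone in the product. Both carbonyl groups and the N-H bond are drawn the same on both sides, and C1 is now a stereocentre, drawn in one configuration.

What shape do the reacting atoms take on the way? At the transition state they form a ring of five atoms: C1, C3, N7, O5 and C4. C3-C1 and O5-C4 form in the same step.

How high is the barrier of this step?

Each number in a solvent rests on single points at the gas-phase geometries, in electronic energy at B3LYP-D3(BJ)/def2-SVP, and is set against the gas phase; the barrier is counted from the complex of the two partners; up to 0.5 kcal/mol counts as about the same. The calculation gives this step a barrier of 20.8 kcal/mol in the gas phase.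

In the conductor-like model acetonitrile lowers the barrier by 2.2 kcal/mol and toluene lowers it by 1.1 kcal/mol. In SMD acetonitrile lowers the barrier by 2.0 kcal/mol and toluene lowers it by 0.7 kcal/mol. For each solvent the two continuum models, the conductor-like one and SMD, give barriers within 0.5 kcal/mol of each other.

Charges are IAO charges. The labelled atoms are C3, N7 and O5 of the nitrile oxide and C1 and C4 of the double bond; at them C3-C1 and O5-C4 form, C3-N7 drops to a double bond and C1-C4 drops to a single bond. The labelled atoms bear 0.26 e less charge, whatever its sign, at the transition state than at the reactant end of the path. Of every 100 steps computed alike whose labelled atoms bear over 0.10 e less charge, signs aside, at the transition state, acetonitrile in the conductor-like model lowers the barrier in 31, leaves it about the same in 36 and raises it in 33: this step is one of the 31 with the lower barrier; in SMD acetonitrile lowers this step's barrier.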